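I start from the drawing: `C[CH:7]=[C:9]=O.O=[N+]([O-])c1cccc([CH:4]=[O:3])c1>>C[C@H:7]1[C:9](=O)[O:3][C@@H:4]1c1cccc([N+](=O)[O-])c1`.

What sits on the reacting atoms? C7 carries a methyl group and one hydrogen, and it is double-bonded to C9. C9 also carries one doubly bonded oxygen. C4 is an aldehyde carbon. It carries one hydrogen and a benzene ring, and it is double-bonded to O3. That ring bears a nitro group, meta to C4.

Now the right-hand side. C7 is joined to C4 there, and C9 is joined to O3. So C7-C4 forms and C9-O3 forms. C7-C9 drops to a single bond. C4-O3 drops to a single bond. The product holds a ring of four atoms: C7, C9, O3 and C4.

As drawn, from left to right, this step is a [2+2] cycloaddition of a ketene with a carbonyl compound to a beta-lactone.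

I know what has to change. I have no figure yet for what it costs. How high is the saddle point between these two sides? How far does that number differ from level to level? What energy separates the two sides at each level?

The geometries come first. The saddle point and the minima on both sides were optimised at B3LYP-D3(BJ)/def2-SVP, in the gas phase. Every other level is a single point on those geometries.

What follows is electronic energy at B3LYP-D3(BJ)/def2-SVP in the gas phase wherever nothing else is named, with each barrier counted from the separated molecules.

I begin with the level of the geometries. The step carries a barrier of 16.3 kcal/mol in electronic energy above the separated molecules at B3LYP-D3(BJ)/def2-SVP in the gas phase. Next I change the basis set. That single point yields a barrier of 15.8 kcal/mol in electronic energy above the separated molecules at B3LYP-D3(BJ)/6-31G(d)//B3LYP-D3(BJ)/def2-SVP in the gas phase. Then I change the functional and return to the basis set of the geometries. Here the step carries a barrier of 14.7 kcal/mol in electronic energy above the separated molecules at PBE0-D3(BJ)/def2-SVP//B3LYP-D3(BJ)/def2-SVP in the gas phase.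

Now the two sides as relaxed molecules, in the same order. The step has a reaction energy of -30.5 kcal/mol in electronic energy between the separate, relaxed molecules of the two sides at B3LYP-D3(BJ)/def2-SVP in the gas phase. Next comes a reaction energy of -31.2 kcal/mol in electronic energy between the separate, relaxed molecules of the two sides at B3LYP-D3(BJ)/6-31G(d)//B3LYP-D3(BJ)/def2-SVP in the gas phase. Then comes a reaction energy of -38.8 kcal/mol in electronic energy between the separate, relaxed molecules of the two sides at PBE0-D3(BJ)/def2-SVP//B3LYP-D3(BJ)/def2-SVP in the gas phase.

Back to the barrier. How far does each single point sit from the level of the geometries? I take the basis set again.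

Going from B3LYP-D3(BJ)/def2-SVP to B3LYP-D3(BJ)/6-31G(d)//B3LYP-D3(BJ)/def2-SVP, in electronic energy in the gas phase, moves the barrier, counted from the separated molecules, by 0.5 kcal/mol, which counts as about the same.

Then the functional.

Going from B3LYP-D3(BJ)/def2-SVP to PBE0-D3(BJ)/def2-SVP//B3LYP-D3(BJ)/def2-SVP, in electronic energy in the gas phase, lowers the barrier, counted from the separated molecules, by 1.6 kcal/mol.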